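`C1CC(/[CH:8]=[S+:6]/[O-:7])C1.C[C:4]#[C:1]Br`

When the group on C8 is swapped and nothing else in the reaction changes, which other quantity moves along with the barrier?

Before any number can answer that, the reaction itself has to be pinned down. Take the cyclobutyl member: `C1CC(/[CH:8]=[S+:6]/[O-:7])C1.C[C:4]#[C:1]Br>>C[C:4]1=[C:1](Br)[O:7][S:6][C@@H:8]1C1CCC1`. Its two partners are `[O-:7]/[S+:6]=[CH:8]/C1CCC1` and `C[C:4]#[C:1]Br`, and the second of these is the same in all ten members. Two bonds form, C8-C4 and O7-C1, and the atoms C8, S6, O7, C1 and C4 make up a ring of five atoms at the transition state. C8-S6 drops to a single bond. C4-C1 is drawn triple in the partner and double in the product, with bromine on C1 and a methyl group on C4.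

What, then, differs from member to member? One group, and it sits directly on C8, a carbon that ends up in the new ring. The drawings sort the ten groups into sets. Methyl, propyl and isopropyl hold carbon and hydrogen alone, with no ring. Cyclobutyl and cyclopropyl join C8 to a ring of four or of three carbons. The 4-fluorophenyl group, as in `[O-:7]/[S+:6]=[CH:8]/c1ccc(F)cc1`, puts a benzene ring on C8. In cyanomethyl, as in `N#CC/[CH:8]=[S+:6]/[O-:7]`, in (methoxycarbonyl)methyl and in acetoxymethyl, a methylene links C8 to a cyano group, an ester group or an acetoxy group. Dimethoxymethyl, `COC(/[CH:8]=[S+:6]/[O-:7])OC`, carries two oxygens on the carbon next to C8.

Do these sets show up in the height of the climb? A height needs a convention. Barriers are counted from the separated molecules; unless something else is named they are given in electronic energy, in the gas phase, at ωB97M-V/def2-TZVP//B3LYP-D3(BJ)/def2-SVP. In rising order of the barrier in electronic energy above the separated molecules at ωB97M-V/def2-TZVP//B3LYP-D3(BJ)/def2-SVP in the gas phase: the 4-fluorophenyl member, 20.8 kcal/mol; the acetoxymethyl member, 22.4 kcal/mol; the cyanomethyl member, 23.5 kcal/mol, and the (methoxycarbonyl)methyl member, 23.6 kcal/mol, and the propyl member, 23.8 kcal/mol, and the methyl member, 23.9 kcal/mol, and the isopropyl member, 24.1 kcal/mol, and the dimethoxymethyl member, 24.2 kcal/mol, and the cyclopropyl member, 24.3 kcal/mol, and the cyclobutyl member, 24.4 kcal/mol, about the same.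

One quantity at a time, then, and what has to be known next is where each reaction ends up. The calculation gives a reaction energy of -55.1 kcal/mol in electronic energy between the separate, relaxed molecules of the two sides at ωB97M-V/def2-TZVP//B3LYP-D3(BJ)/def2-SVP in the gas phase for the 4-fluorophenyl member. Beside it stands a reaction energy of -57.8 kcal/mol in electronic energy between the separate, relaxed molecules of the two sides at ωB97M-V/def2-TZVP//B3LYP-D3(BJ)/def2-SVP in the gas phase for the cyanomethyl member. Next comes a reaction energy of -54.3 kcal/mol in electronic energy between the separate, relaxed molecules of the two sides at ωB97M-V/def2-TZVP//B3LYP-D3(BJ)/def2-SVP in the gas phase for the methyl member. The sample closes with a reaction energy of -55.5 kcal/mol in electronic energy between the separate, relaxed molecules of the two sides at ωB97M-V/def2-TZVP//B3LYP-D3(BJ)/def2-SVP in the gas phase for the cyclobutyl member. Does the reaction energy go along with the barrier here? Among the ten members, in six of the ten pairs that differ in both, the lower barrier in electronic energy above the separated molecules at ωB97M-V/def2-TZVP//B3LYP-D3(BJ)/def2-SVP in the gas phase goes with the higher reaction energy between the separate, relaxed molecules of the two sides, in the other four with the lower: the two do not go one way together; in seven further pairs the barrier differs though the reaction energy does not.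

What remains to be asked concerns the transition state itself. For what comes next, the bond orders are of Wiberg's kind, in the IAO basis and the charges are IAO charges, at B3LYP-D3(BJ)/def2-SVP. Where on the path does the saddle point stand? The transition state is early in all ten members. How far have the new bonds come there? The two forming bonds have made 28% of their change in bond order on average at the transition state of the 4-fluorophenyl member, and the two forming bonds have made 27% of their change in bond order on average at the transition state of the (methoxycarbonyl)methyl member.

A mean can hide an uneven pair, and so each bond has to be checked. C8-C4 and O7-C1 are about equally far along at the transition state of the 4-fluorophenyl member, and at the transition state of the methyl member, C8-C4 and O7-C1 are about equally far along. Evenness has its own measure, the synchronicity, and the calculation assigns a synchronicity of 0.95 at the transition state of the 4-fluorophenyl member, a synchronicity of 0.90 at the transition state of the acetoxymethyl member and a synchronicity of 0.87 at the transition state of the cyanomethyl member.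

A single distance can be inspected as well, and the bond to ask about is O7-C1. The optimised structures have O7-C1 at 2.13 Å at the transition state of the 4-fluorophenyl member, O7-C1 at 2.16 Å at the transition state of the cyclobutyl member and O7-C1 at 2.20 Å at the transition state of the cyanomethyl member.

One question stays open, and it concerns the atom that carries the varied group. What charge does C8 hold at the saddle point? The calculation assigns -0.27 e on C8 at the transition state of the cyclopropyl member, -0.28 e on C8 at the transition state of the 4-fluorophenyl member and -0.31 e on C8 at the transition state of the dimethoxymethyl member.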